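`CC[C:2](=[CH2:1])[CH:7]=[O:4].C1C[CH:3]=[CH:6]O1>>CC[C:2]1=[CH:7][O:4][C@@H:3]2CCO[C@@H:6]2[CH2:1]1`

`F[C:2](=[CH2:1])[CH:7]=[O:4].C1C[CH:3]=[CH:6]O1>>F[C:2]1=[CH:7][O:4][C@@H:3]2CCO[C@@H:6]2[CH2:1]1`

The pair shown is made of two reactions of a single class: from left to right as drawn, a hetero-Diels-Alder reaction of a heterodiene with an alkene each time.

The ethyl member and the fluoro member have the same alkene on the left-hand side: a five-membered ring holding one oxygen, with the double bond C6-C3 and the ring oxygen attached to C6. Its partner on that side is an aldehyde, with O4 double-bonded to C7, and C7 attached to C2, which carries a methylene end, C1, by a double bond. On the right-hand side each member has one molecule, a six-membered ring of C1, C2, C7, O4, C3 and C6, fused to the five-membered ring through C6-C3. Two bonds form, C1-C6 and O4-C3, and these are the bonds the right-hand side has that the left-hand side lacks. No bond is gone outright: C1-C2, C7-O4 and C6-C3 each drop to a single bond, and C2-C7 rises to a double bond. The one group changed is the substituent on C2, an ethyl group in the ethyl member and a fluorine atom in the fluoro member. It stands directly on C2 on each side, in the open chain on the left and in the new six-membered ring on the right. C2 is an atom whose own bonds change, and it is next to C1, one end of the new bond C1-C6.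

Neither the kind of energy nor the level changes: each number is an electronic reaction energy at B3LYP-D3(BJ)/def2-SVP; either member's reaction energy is a difference between the separate, relaxed molecules of the two sides: right-hand side less left-hand side; the four numbers rest on the structures optimised in the gas phase; reaction energies are ranked with their signs, the more negative being the lower, and not ranked at 1.0 kcal/mol or less apart.

The ethyl member has a reaction energy of -28.9 kcal/mol in the gas phase, the fluoro member one of -29.6 kcal/mol: too close to call, the difference being 0.7 kcal/mol.

Taken in a conductor-like polarizable continuum model of toluene, the reaction energy is -27.8 kcal/mol in the ethyl member's case and -28.9 kcal/mol in the fluoro member's; the two differ by 1.1 kcal/mol, with the fluoro member the lower.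

The difference, the fluoro member's reaction energy less the ethyl member's, is itself a reaction energy: that of a formal exchange, the fluoro member's reaction run forwards and the ethyl member's run backwards.

Between the gas phase and the conductor-like model of toluene the shifts in reaction energy are +1.1 kcal/mol for the ethyl member, +0.7 kcal/mol for the fluoro member; that takes the difference from -0.7 kcal/mol to -1.1 kcal/mol: a change of 0.4 kcal/mol.

For 112 pairs from 141 reactions of the class, this change of medium shifts a reaction energy by 1.4 kcal/mol and the difference within a pair by 0.3 kcal/mol, median sizes; in eight pairs out of ten the difference changes by at most 0.7 kcal/mol; a lower member is named in the gas phase in 76 pairs; in the conductor-like model of toluene that member stays lower in 74, gives way in none, and the call is too close in 2; this pair was itself counted.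

If a further pair from the class is to be judged, the difference in the gas phase serves as the estimate in the conductor-like model of toluene, to within 0.7 kcal/mol eight times out of ten; the ranking is kept in 74 of 76 ranked pairs; the 0.3 kcal/mol of a difference compares with 1.4 kcal/mol for a reaction energy on its own: at least double; what is measured is the change of medium, not the error of the continuum model.

Held against that rule, this pair's difference changes by 0.4 kcal/mol, within the rule's 0.7 kcal/mol; no ranking can be given in the gas phase; in the conductor-like model of toluene the fluoro member is the lower.

How often such an estimate holds was counted on some computed cases of the class; for further cases it may hold less often.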